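A: The step as drawn: `O=C1C[C@H](Sc2c(ccc(c12)O)Cl)C[CH:3]=[O:1].O=[C:8]([C@@H]1CCC[N:6]1[C:2]1=[CH:10]COCC1)[OH:11]>>[C@H]1(CCC/[N+:6]1=[C:2]1/CCOC[C@H:10]1[C@H:3](C[C@H]1Sc2c(Cl)ccc(O)c2C(C1)=O)[OH:1])[C:8](=O)[O-:11]`. The forecaster reasoned that C10 was the nucleophilic carbon and that the acid would hand H11 to O1 during the attack on C3.

B: The drawing shows an addition of a proline enamine to an aldehyde. What did the gas phase mean for that proton?

A: The forecaster reasoned that separated charge would be costly in the gas phase. It expected neither a bare alkoxide nor a free iminium ion to develop far. It concluded that the proton would have to move together with carbon-carbon bond formation.

B: Where should H11 sit at the transition state?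

A: The forecaster reasoned that O1 would become strongly basic as C3 pyramidalized. H11 should be shared between the two oxygens. The forecaster expected it slightly nearer O11, since the C3-C10 bond would be long and O1 would be short of a full alkoxide. H11-O11 should be well stretched from a normal acid bond, and O1-H11 should be slightly the longer of the two.

B: And how high did it put the barrier?

A: The forecaster judged the aldehyde open to attack and activated by the acid, and it thought the enamine nitrogen a good donor. It expected the ring methylene group bearing oxygen next to C10 to weaken that carbon slightly as a nucleophile. It reasoned that the contact between acid and aldehyde would be partly given up. It assumed that the entropy penalty would stay limited for associated partners, but it expected the ordered cycle to cost something. It also counted the zwitterionic character as a cost in the gas phase.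

B: What comes out of the calculation?

A: The origin of both energies and geometries is a neural network potential named OrbMol v2. Barriers count from the two partners' complex, in gas-phase free energy (298 K and 1 atm, low modes after Grimme).

B: How high is the step?

A: The calculation arrives at a barrier of 11.9 kcal/mol. The blind forecast of 15.0 kcal/mol for the barrier ended up 3.1 kcal/mol too high. Beside it stands a reaction energy that comes to -0.2 kcal/mol between the path's two minima. A single conformer and arrangement of the partners was followed, and a lower one is not ruled out.

B: What does the carbon framework look like at the saddle point?

A: Wiberg bond orders were taken from GFN2-xTB. The new bond shows C3-C10 of length 2.00 Å at the saddle and a C3-C10 bond order of 0.43. The enamine unit has a C2-C10 bond order of 1.33 and an N6-C2 bond order of 1.39. In the product C2-C10 is a single bond and N6-C2 a double bond. The aldehyde group and the acid group show an O1-C3 bond order of 1.43 at the saddle and an O11-C8 bond order of 1.24.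

B: And the proton?

A: Around H11 the structure has an H11-O11 bond order of 0.64 and an O1-H11 bond order of 0.20. The acid shows H11-O11 of length 0.98 Å at the reactant end of the path. Next comes H11-O11 at 1.05 Å at the saddle point. The forecast of 1.17 Å for H11-O11 turned out 0.12 Å too long.

B: And the other oxygen?

A: The new alcohol group shows an O1-H11 distance of 1.00 Å at the end of the path. The saddle point has O1-H11 of length 1.44 Å at the transition state. The forecast of 1.25 Å for O1-H11 ended up 0.19 Å too short. The potential approximates ωB97M-V with def2-TZVPD. One shift fitted to DFT on steps of this kind lowered the energy of the saddle point by three tenths of a kcal/mol.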